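What happens to the structures in this step, and how does its barrier depend on the kind of calculation?

Start with the groups on the reacting atoms in the step as drawn, `COC(OC)[C:6]1=[CH:9][C@@H:10]2[CH:4]=[CH:3][C@H:5]1[CH2:11][CH2:8]2>>COC(OC)[c:6]1[cH:9][cH:10][cH:4][cH:3][cH:5]1.[CH2:11]=[CH2:8]`: C6 bears a dimethoxymethyl group, and the other reacting atoms bear hydrogen alone.

As drawn, from left to right, this step is a retro-Diels-Alder loss of an alkene from a bicyclooctadiene to an arene.

Now take the reactant piece by piece. It has two bridgehead carbons, C5 and C10, each with one hydrogen, and three two-carbon bridges run between them. In one bridge, C6 is bonded to C5 and C9 to C10, with a double bond between C6 and C9; C9 carries one hydrogen. In the second bridge, C3 is bonded to C5 and C4 to C10, again with a double bond between the two and one hydrogen on each. The third bridge is saturated: C11 is bonded to C5 and C8 to C10, and each of these methylene carbons bears two hydrogens. Any two bridges make a six-membered ring with the bridgeheads. The dimethoxymethyl group is a single carbon with two methoxy groups and one hydrogen, and it is attached to the frame at C6, which is bonded to the bridgehead C5.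

Two bonds break, C10-C8 and C5-C11, and they are the only links between the saturated bridge and the bridgeheads. C11-C8 rises to a double bond, and that bridge leaves as ethene, `C=C`, with two hydrogens on each carbon. The remaining six carbons make the new benzene ring of `COC(OC)[c:6]1[cH:9][cH:10][cH:4][cH:3][cH:5]1`: C5-C6, C5-C3, C10-C9 and C10-C4 gain double-bond character, and C6-C9 and C3-C4, double in the reactant, become bonds of that ring. C6 keeps the dimethoxymethyl group, and the other five ring carbons bear one hydrogen each.

Barriers from the reactant at its lowest located minimum, in electronic energy, in the gas phase, on geometries optimised at B3LYP-D3(BJ)/def2-SVP.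

This step's barrier is 31.0 kcal/mol at B3LYP/def2-SVP and 29.4 kcal/mol at B3LYP-D3(BJ)/def2-SVP: it moves by -1.6 kcal/mol.

Over 78 steps of the class, computed alike, that change has a median of -1.0 kcal/mol; its middle eight tenths run from -1.5 kcal/mol to -0.8 kcal/mol: this step lies under the lower end of that span.

A next step of this class computed alike: its barrier at B3LYP/def2-SVP plus the class's median, give or take 0.5 kcal/mol, is what to expect at B3LYP-D3(BJ)/def2-SVP: it held in eight of ten or more of these steps.

For this step the sum is 30.0 kcal/mol and the barrier at B3LYP-D3(BJ)/def2-SVP 29.4 kcal/mol: 0.6 kcal/mol apart, outside the allowance.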